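The question is which bonds change in the step `CC(C)O[C:6](=[O:3])[CH:5]=[C:2]=[O:9].COC(=O)[CH:4]=[O:8]>>COC(=O)[C@H:4]1[O:3][C:6](OC(C)C)=[CH:5][C:2](=[O:9])[O:8]1`, and how high its barrier stands.

Two bonds have to be made, O3-C4 and C2-O8, and no bond breaks. In `CC(C)O[C:6](=[O:3])[CH:5]=[C:2]=[O:9]`, O3 is the carbonyl oxygen of the ester group on C6, and C6 also bears the isopropoxy oxygen. C6 is joined to C5, a carbon with one hydrogen, and C5 is doubly bonded to C2, which is doubly bonded to O9: that end of the molecule is a ketene. In `COC(=O)[CH:4]=[O:8]`, C4 is the aldehyde carbon, doubly bonded to O8, and it bears the methyl ester group. The new O3-C4 bond therefore joins the ester carbonyl oxygen of one molecule to the aldehyde carbon of the other, and the new C2-O8 bond joins the ketene carbon to the aldehyde oxygen. Both ends of the chain O3, C6, C5, C2 are thus tied to the two atoms C4 and O8, so a ring closes. Counting round `COC(=O)[C@@H:4]1[O:8][C:2](=[O:9])[CH:5]=[C:6](OC(C)C)[O:3]1` gives six ring atoms: C4, O3, C6, C5, C2 and O8.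

With those two bonds in place, the drawn double bonds have to move. O3-C6 drops to a single bond, and so do C5-C2 and C4-O8, while C6-C5 rises to a double bond. C2 bears O9 as a carbonyl oxygen on both sides of the arrow. All these changes belong to the same step, which runs through one saddle point from the complex of the two partners to the product. At the saddle point a carbonyl group lies s-cis to the reacting double bond beside it.

No structure was relaxed in a solvent: each number there rests on single points at the gas-phase geometries and is set against the gas phase; energies are electronic, at B3LYP-D3(BJ)/def2-SVP, the barrier counted from the complex of the two partners; 0.5 kcal/mol or less counts as about the same. The calculation finds a barrier of 9.7 kcal/mol in the gas phase for this step. In the conductor-like model acetonitrile raises the barrier by 0.4 kcal/mol and toluene raises it by 0.3 kcal/mol: both count as about the same as in the gas phase. In SMD acetonitrile lowers the barrier by 0.1 kcal/mol and toluene lowers it by 0.4 kcal/mol: both count as about the same as in the gas phase. The isopropoxy group stays on C6 as drawn, and the methyl ester group stays on C4. For toluene SMD leaves the barrier 0.7 kcal/mol below the conductor-like model's, the larger of the two gaps between the models. The charges are IAO charges. The labelled atoms are O3, C6, C5, C2, O9, C4 and O8 as drawn: O3-C4 and C2-O8 form at them, O3-C6, C5-C2 and C4-O8 each drop to a single bond, and C6-C5 rises to a double bond. The labelled atoms bear about as much charge, whatever its sign, at the transition state as at the reactant end of the path. Take 100 steps computed alike whose labelled atoms bear about as much charge, signs aside, at the transition state: acetonitrile in the conductor-like model lowers the barrier in 46 of them, leaves it about the same in 36 and raises it in 18; this step is among the 36 with about the same barrier; in SMD acetonitrile leaves this step's barrier about the same.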